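`[CH2:3]=[S+:7][O-:9].C[C:6](C)=[CH:2]C(F)(F)F`

The bonds C3-C2 and O9-C6 have to be made in `[CH2:3]=[S+:7][O-:9].C[C:6](C)=[CH:2]C(F)(F)F>>C[C:6]1(C)[O:9][S:7][CH2:3][C@@H:2]1C(F)(F)F`. As drawn, from left to right, this step is a 1,3-dipolar cycloaddition of a sulfine (a thiocarbonyl oxide) to an alkene.

The left side holds two molecules. One, `[CH2:3]=[S+:7][O-:9]`, is a three-atom chain: the methylene carbon C3 is doubly bonded to S7, and O9 is singly bonded to S7, with a formal positive charge on S7 and a formal negative charge on O9. The other, `C[C:6](C)=[CH:2]C(F)(F)F`, is an alkene with the double bond C2-C6. C6 carries two methyl groups, and C2 carries one hydrogen and the trifluoromethyl group. The right side holds one molecule, `C[C:6]1(C)[O:9][S:7][CH2:3][C@@H:2]1C(F)(F)F`, which bears no formal charge. C3-C2 joins the methylene end of the chain to the alkene carbon with the trifluoromethyl group, and O9-C6 joins the oxygen end of the chain to the alkene carbon with the two methyl groups. The drawing shows no bond broken outright: C3-S7 drops to a single bond, and C2-C6 drops to a single bond. The new ring has five atoms, C6, O9, S7, C3 and C2, with the oxygen and the sulfur adjacent. C2 is a stereocentre in the product, drawn with one configuration.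

Everything here is at B3LYP-D3(BJ)/def2-SVP in the gas phase, the geometries and harmonic frequencies too; throughout this class two molecules become one; each reaction energy is the difference between the separate, relaxed molecules of the two sides: what the product side has, less what the reactant side has. A correction of +5.2 kcal/mol leads from this step's reaction energy of -48.2 kcal/mol in electronic energy to -43.0 kcal/mol with zero-point energy. Zero-point energy is what vibrations hold even at absolute zero; one molecule made from two has more vibrations than the two had together. For the 22,029 computed steps of whatever class in which two molecules become one, the largest with 28 non-hydrogen atoms, the correction has a median of +4.5 kcal/mol, and four in five lie between +3.4 kcal/mol and +5.6 kcal/mol; a step of an unknown class can go by this: add 4.5 kcal/mol to its electronic reaction energy, give or take 1.1 kcal/mol. That margin comes from the classes counted, most of them cycloadditions, and holds less often outside them. Among 512 counted steps of this class the median correction is +4.7 kcal/mol; +4.3 kcal/mol to +5.1 kcal/mol holds four in five; the step told here stands over that range. The finer rule puts the reaction energy with zero-point energy of a further step of the class at its electronic reaction energy plus 4.7 kcal/mol, margin 0.4 kcal/mol, that range's farthest reach from its median; both margins are on the correction between the two kinds of energy, neither on the level's own error. For this step the count of molecules alone leads to -43.7 kcal/mol, the calculation to -43.0 kcal/mol: a gap of 0.7 kcal/mol, inside the count's margin of 1.1 kcal/mol. By the class's rule the estimate is -48.2 kcal/mol plus 4.7 kcal/mol, or -43.5 kcal/mol: a gap of 0.5 kcal/mol to the computed -43.0 kcal/mol, outside that rule's margin of 0.4 kcal/mol; on this step the class's rule is the closer of the two. A basis as small as def2-SVP describes oxidised sulfur poorly. This step's electronic reaction energy is better taken from ωB97M-V/def2-TZVP, which on the same geometries gives -38.6 kcal/mol.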